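A: Start with the reactant in `C[CH2:5][C:1](N)([NH2:7])[NH2+:4][O-:10]>>C[CH3:5].[H]/[N:7]=[C:1](\N)[NH:4][OH:10]`. Its carbon C1 carries four groups: an ethyl group through the methylene carbon C5, a plain amino group, the amino group of N7, and N4. N4 holds two hydrogens, one of them named H4, and a formal positive charge. Bonded to N4 is O10, with a formal negative charge. N7 holds two hydrogens as well, one of them named H7.

B: And what stands on the product side?

A: Two molecules. C5 and its methyl neighbour are now ethane, with the former H4 on C5. The other product has C1 doubly bonded to N7, with the plain amino group and N4 still on C1, and with O10 still on N4, now bearing H7.

B: So which bonds must change?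

A: C5-H4 forms and O10-H7 forms. H4-N4, C5-C1 and N7-H7 break. C1-N7 rises to a double bond. Two hydrogens change partners, then, and one carbon-carbon bond goes.

B: Then the open questions are plain. Where along the path does the transition state lie? Do the bonds change together, or one after the other? How high is the climb, and how does the product end stand against the reactant end?

A: Let us follow the atoms along the path. What follows is electronic energy at B3LYP-D3(BJ)/def2-SVP in the gas phase wherever nothing else is named, with each barrier counted from the minimum at the reactant end of the path. By bond order is meant the Wiberg bond order in the IAO basis.

B: Which atoms do I watch?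

A: Watch H7 with its partners N7 and O10, H4 with N4 and C5, and the link C5-C1. At 2% of the stretch of the path in which the bonds change the electronic energy at B3LYP-D3(BJ)/def2-SVP in the gas phase is 11.3 kcal/mol above the minimum at the reactant end of the path, with C5-H4 at 2.46 Å (bond order 0.00), O10-H7 at 1.55 Å (0.17), H4-N4 at 1.03 Å (0.88), C5-C1 at 1.60 Å (0.93), N7-H7 at 1.06 Å (0.74).

B: Now the other hydrogen. How do H4 and C5 stand at a point further on, and what has become of C5-C1?

A: Keep your eye on the distance from C5 to H4, and on N4. At 74% of that stretch the energy is 65.0 kcal/mol, with C5-H4 at 1.67 Å (bond order 0.20), O10-H7 at 1.01 Å (0.70), H4-N4 at 1.13 Å (0.62), C5-C1 at 2.27 Å (0.33), N7-H7 at 1.72 Å (0.16). The point at 74% of that stretch is not the path's end: its energy stands 82.1 kcal/mol above the minimum at the product end of the path. The calculation gives a reaction energy of -17.1 kcal/mol in electronic energy between the minima at the two ends of the path at B3LYP-D3(BJ)/def2-SVP in the gas phase.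

B: Where, then, is the transition state, and how high does it stand?

A: The transition state comes at 76% of the stretch of the path in which the bonds change, and judged by how far the bond changes have come, the transition state is late. The climb comes out as a barrier of 65.2 kcal/mol in electronic energy above the minimum at the reactant end of the path at B3LYP-D3(BJ)/def2-SVP in the gas phase, next to a barrier of 72.1 kcal/mol in electronic energy above the minimum at the reactant end of the path at ωB97M-V/def2-TZVP//B3LYP-D3(BJ)/def2-SVP in the gas phase.

B: How do the two bonds of H7 and the carbon-carbon bond stand at that saddle point?

A: At the transition state, N7-H7 and O10-H7 are about equally far along, and at the transition state, C5-C1 is further along than H4-N4.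

B: And along the path, in what order do the bonds go?

A: The path has a single stage. For the two bonds of H7, along the path O10-H7 and N7-H7 change together. Between the transfer of H7 and the loss of C5-C1, along the path O10-H7 changes before C5-C1. O10-H7 reaches half of its change at 15% of the stretch of the path in which the bonds change, and C5-C1 reaches half of its change at 65% of that stretch. As for H4 and its bond to N4, along the path H4-N4 lags behind N7-H7.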